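Two bonds have to be made in `COC(=O)C[N+:2](=[CH2:6])[O-:4].FC(F)C[C:3]#[CH:7]>>COC(=O)C[N:2]1[CH2:6][CH:7]=[C:3](CC(F)F)[O:4]1`: C6-C7 forms between the methylene end of the nitrone and the terminal carbon of the alkyne, and O4-C3 forms between the nitrone oxygen and the internal carbon of the alkyne. No bond breaks outright. C6-N2 drops to a single bond, and C7-C3 drops from a triple to a double bond. One molecule is a nitrone: N2 carries the formal positive charge, O4 the formal negative charge, and C6 is an unsubstituted methylene carbon. On N2 sits a methylene group that leads to a methyl ester. The other molecule is a terminal alkyne: C7 bears one hydrogen, and C3 bears a methylene group that carries a difluoromethyl group. The product holds a new ring of five atoms. In it N2 and O4 carry no formal charge, and C3, bonded to O4, is an alkene carbon. We have computed 55 reactions of this reaction's class ourselves and counted them into a card (a summary in numbers, counted over reactions of one class); as drawn, each of them is a 1,3-dipolar cycloaddition of a nitrone to an alkyne; they all pair a nitrone with a terminal alkyne; the card takes, of each reaction, the path that bonds the substituted carbon of the alkyne to the oxygen end of the dipole. The setting: electronic energy, ωB97M-V/def2-TZVP//B3LYP-D3(BJ)/def2-SVP, the gas phase; a barrier is measured from the separated molecules. Half of the card's barriers lie under 10.6 kcal/mol, half over it; the middle eight tenths reach from 8.0 kcal/mol to 12.7 kcal/mol. As an estimate for a member left out, the median of the others has a mean absolute error of 1.5 kcal/mol; for 67% of the members it lies within two kcal/mol. The other members' median gives this reaction 10.6 kcal/mol. The calculation on this reaction itself puts the barrier at 8.0 kcal/mol. This barrier lies at the lower edge of the span in which eight of ten of the card's barriers lie, within 0.1 kcal/mol of that end. By 2.6 kcal/mol the estimate is too high: a miss larger than the card's mean error, 1.5 kcal/mol. At the saddle point, in eight of ten of the card's reactions C6-C7 measures between 2.13 Å and 2.20 Å; the card's estimate is 2.16 Å, the calculated length 2.19 Å; in eight of ten of the card's reactions O4-C3 measures between 2.07 Å and 2.24 Å; the card's estimate is 2.16 Å, the calculated length 2.17 Å.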